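`c1c(cc(cc1F)F)OCc1nn(C)c2c1[CH2:6][N:3]([CH2:4]C2)[C:7]([NH:1][C:5](c1ccccc1)=O)=[O:2]`

A pyrazole ring, methylated on one nitrogen, shares an edge with a second ring that holds the nitrogen N3. A methylene and an ether oxygen link the pyrazole to a benzene ring bearing fluorine atoms, and a urea chain on N3 ends in a benzoyl group.

`c1c(cc(cc1F)F)OCc1nn(C)c2c1[CH2:6][N:3]([CH2:4]C2)[C:7]([NH:1][C:5](c1ccccc1)=O)=[O:2]`

The moving bond is C7-N3, which joins the ring nitrogen to the urea carbonyl carbon. The motion is a rotation about the carbon-nitrogen bond of a urea. Atom C7 also carries O2 and N1, N1 carries the benzoyl carbon C5, and N3 carries the ring methylenes C4 and C6. Both geometries and energies stem from a neural network potential named OrbMol v2.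

The forecaster, given the structures, the kind of step and a remark on the starting form, and no number, reasoned that the partial double bond came from N3 donating its lone pair into the carbonyl of C7 and O2. It judged that the second nitrogen of a plain urea competed for that carbonyl, but that here the benzoyl group drew the lone pair of N1 towards C5, leaving C7 poorer in electrons and leaning harder on N3. The bond therefore seemed likely to be stiffer than in a simple urea, though softer than in an ordinary amide. At the transition state it pictured the ring standing roughly perpendicular to the carbonyl plane, with N3 pyramidal and its conjugation lost, and it allowed that a contact between the hydrogen on N1 and the lone pair of N3 might trim the barrier a little. Reasoning that the gas phase did little for the polar starting form, it settled on a barrier above that of a plain urea. It saw the axis stretching towards a single bond to a pyramidal nitrogen. As C6 and C4 were both ring methylenes, C6 beside the pyrazole and C4 in an ethylene link, it took them as alike in hindrance and expected near degeneracy, with a slight edge to the start.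

How high does the barrier lie, and where does the end lie against the start? The measure is gas-phase electronic energy, from the first minimum. The path from the first minimum crosses a 6.2 kcal/mol barrier. The path began from a single starting conformer. The end lies 2.3 kcal/mol below the start. On the barrier the forecaster offered 13.0 kcal/mol, which is 6.8 kcal/mol too high. On the end minus the start the forecaster offered 0.2 kcal/mol, which is 2.5 kcal/mol too high. OrbMol v2 stands in for ωB97M-V in def2-TZVPD.

Two torsions follow the turn from one minimum to the other. The torsion O2-C7-N3-C4 goes from about 150° through 66° at the saddle to about 5°. In the form it leaves the torsion O2-C7-N3-C6 is about -5°, at the saddle point -56°, in the form it reaches about -155°. The side of O2 is held by C6 in the form it leaves and by C4 in the form it reaches. At the saddle point C6 and C4 straddle the carbonyl plane and lean toward O2.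

How does the axis itself change along the path? C7-N3 runs from 1.38 Å in the form it leaves to 1.44 Å at the saddle and to 1.37 Å in the form it reaches. The guess for the axis at the transition state, 1.45 Å, proved 0.01 Å too long. Attention then moves to the ring nitrogen. The angle sum at N3 reads about 330° at the saddle, against 354° in the form it leaves and 356° in the form it reaches. Only one of the two ways over the top was computed.

The other side of C7 remains to be read. C7-N1 measures 1.38 Å in the transition structure, against 1.41 Å in the form it leaves and 1.41 Å in the form it reaches. The twist about C7-N1 (zero when flat) is about 20° in the form it leaves, about 0° at the saddle point and about 35° in the form it reaches. The group joined through C7-N1 turns as well.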